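The forecaster could see the two drawn molecules, the product, and the list of bonds that change. It could see no energy, no length and no bond order from any calculation. What stands on the page is this: partner A is `C=C[N:9]=[N+:8]=[N-:6]`, which bears N6, N8 and N9, and partner B is `[CH2:5]=[CH:2]C(N)=O`, which bears C2 and C5. The whole step, with labels, is `C=C[N:9]=[N+:8]=[N-:6].NC(=O)[CH:2]=[CH2:5]>>C=C[N:9]1[N:8]=[N:6][CH2:5][C@@H:2]1C(N)=O`.

What do the drawings alone say? N9 carries a vinyl group and is one end of the three-nitrogen chain, while N6 is the other end and carries nothing. C2 carries the amide group, and C5 is a plain methylene end. N9-C2 forms and N6-C5 forms, so a ring closes. That ring, as drawn in the product, has five members: three nitrogens and two carbons.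

How long should the two new bonds be at the saddle point? The forecaster reasoned that the amide group pulls electrons out of the alkene and makes C5 the more electrophilic end. It mistakenly thought that N6 carries the most nucleophilic character of the nitrogen chain, which in an azide belongs to the substituted nitrogen, here N9. The forecaster therefore expected N6-C5 to be the shorter of the two contacts, and it expected N9-C2 to be the longer one.

How high should the barrier be? The forecaster argued that the nitrogen chain would have to bend at N8 and give up its linear delocalisation. It judged the amide-bearing alkene to be only a mildly activated partner. The s-trans arrangement of the amide carbonyl group and the reacting double bond beside it was expected neither to help nor to hurt.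

Where on the path should the saddle point lie? The forecaster reasoned that two sigma bonds would be won at the price of one pi bond and part of the chain's delocalisation. It expected a strong release of energy, and it concluded that the transition state should come early.

Now to the geometry that the calculation finds. The reacting atoms form a ring of five atoms at the saddle point, with the amide carbonyl group s-trans to the reacting double bond beside it, and the path runs in one stage. The optimised structure has N9-C2 measuring 2.16 Å at the transition state. The forecast of 2.30 Å for N9-C2 was 0.14 Å too long, which counts as a hit.

The other contact comes next. The same structure shows N6-C5 measuring 2.11 Å. For this bond, the forecast of 2.12 Å for N6-C5 was 0.01 Å too long, which counts as a hit.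

What does the climb cost? On conventions, the level is ωB97M-V/def2-TZVP//B3LYP-D3(BJ)/def2-SVP in the gas phase and the energies are given in electronic energy, unless something else is named; a barrier is counted from the separated molecules. Splitting the energy at the geometry's own level, the 22.1 kcal/mol of electronic energy to distort partner A, the 7.2 kcal/mol of electronic energy to distort partner B and the electronic interaction energy of -17.1 kcal/mol between them add up to the barrier of 12.2 kcal/mol in electronic energy above the separated molecules at B3LYP-D3(BJ)/def2-SVP in the gas phase. With the refined energies the computed result is a barrier in electronic energy above the separated molecules at ωB97M-V/def2-TZVP//B3LYP-D3(BJ)/def2-SVP in the gas phase that comes to 18.5 kcal/mol. The blind forecast of 19.0 kcal/mol for the barrier in electronic energy above the separated molecules at ωB97M-V/def2-TZVP//B3LYP-D3(BJ)/def2-SVP in the gas phase was 0.5 kcal/mol too high, which counts as a hit.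

How far have the bonds come at the top? A word on definitions: the charges are IAO charges and the bond orders are of Wiberg's kind, in the IAO basis, at B3LYP-D3(BJ)/def2-SVP. By that count, N9-C2 has covered 31% of the way to its product bond order at the transition state, and N6-C5 has covered 39% of the way to its product bond order. As a single figure, the two forming bonds have made 35% of their change in bond order on average. The energy of the whole step is a -33.3 kcal/mol reaction energy in electronic energy between the separate, relaxed molecules of the two sides at ωB97M-V/def2-TZVP//B3LYP-D3(BJ)/def2-SVP in the gas phase. On the position of the saddle point, the blind forecast that the transition state would be early holds: the saddle point is early.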